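`CC(C)(c1cccc(Cl)c1)[C:9]#[CH:5].C[S:1][OH:8]>>CC(C)(c1cccc(Cl)c1)/[CH:9]=[CH:5]/[S@:1](C)=[O:8]`

`CC(C)(OC(F)(F)F)[C:9]#[CH:5].C[S:1][OH:8]>>CC(C)(OC(F)(F)F)/[CH:9]=[CH:5]/[S@:1](C)=[O:8]`

The pair shown is made of two reactions of a single class: from left to right as drawn, a syn addition of a sulfenic acid to an alkyne over five centres, giving the vinyl sulfoxide each time.

A single group separates the 3-chlorophenyl member from the trifluoromethoxy member: the 3-chlorophenyl group of the one, a benzene ring with chlorine meta to its point of attachment, stands in the other as a trifluoromethoxy group, an oxygen bearing a trifluorinated carbon. On the left-hand side of each reaction stand two molecules. One is a terminal alkyne, with C5 bearing hydrogen and triple-bonded to C9, and with C9 bonded to a carbon that carries two methyl groups and the changed group. The other is the sulfenic acid, whose sulfur S1 bears a methyl group and O8, and whose O8 bears H8. On the right-hand side stands one molecule, the vinyl sulfoxide. For both members, two bonds form and one breaks: the right-hand side has C9-H8 and C5-S1, which the left-hand side lacks, and O8-H8 is gone. C9-C5, triple on the left, is a double bond on the right, and the sulfur-oxygen bond, single on the left, is drawn double on the right. The changed group takes part in none of these bonds. On each side its attaching atom, ring carbon or oxygen, lies two bonds from C9 and three from C5.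

Reaction energies are ranked with their signs, the more negative being the lower, and not ranked at 1.0 kcal/mol or less apart; both reaction energies are defined alike: the difference between the separate, relaxed molecules of the two sides, with the left-hand side subtracted; the four reaction energies are electronic energies, computed for the gas phase; the structures of reactants and products were optimised once, at B3LYP-D3(BJ)/def2-SVP, and both levels use them.

The reaction energies at M06-2X/def2-TZVP are -28.3 kcal/mol (the 3-chlorophenyl member) and -31.2 kcal/mol (the trifluoromethoxy member): a difference of 2.9 kcal/mol, and the trifluoromethoxy member lies lower.

Taken at ωB97M-V/def2-TZVP, the reaction energy is -31.3 kcal/mol in the 3-chlorophenyl member's case and -34.1 kcal/mol in the trifluoromethoxy member's: the trifluoromethoxy member is lower in reaction energy by 2.8 kcal/mol.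

On paper, the trifluoromethoxy member's reaction forwards and the 3-chlorophenyl member's backwards add up to an exchange, whose energy is the trifluoromethoxy member's reaction energy less the 3-chlorophenyl member's.

As the level changes, the 3-chlorophenyl member's reaction energy shifts by -3.0 kcal/mol, the trifluoromethoxy member's by -2.9 kcal/mol: the difference goes from -2.9 kcal/mol to -2.8 kcal/mol, a change of 0.1 kcal/mol.

In this class, where 217 pairs of 172 reactions are counted, this change of level shifts a reaction energy by 2.9 kcal/mol and the difference within a pair by 0.2 kcal/mol, median sizes; in eight pairs out of ten the difference changes by at most 0.6 kcal/mol; of 139 pairs with a lower member at M06-2X/def2-TZVP, that member is still the lower at ωB97M-V/def2-TZVP in 132, the other one in none, and the call is too close in 7; this pair is part of that count.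

In the case of one more pair from this class, the difference at M06-2X/def2-TZVP is kept as the estimate at ωB97M-V/def2-TZVP, with 0.6 kcal/mol either way covering eight cases out of ten; the lower member stays the lower in 132 of 139 pairs that can be ranked; single reaction energies are shifted at least twice as much, 2.9 kcal/mol against 0.2 kcal/mol in the median; what is measured is the change of level, not the error of either level.

Held against that rule, this pair's difference changes by 0.1 kcal/mol, within the rule's 0.6 kcal/mol; at M06-2X/def2-TZVP as at ωB97M-V/def2-TZVP, the lower reaction energy belongs to the trifluoromethoxy member.

How often such an estimate holds was counted on some computed cases of the class; for further cases it may hold less often.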